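Start with the groups on the reacting carbons in `Cl/[CH:1]=[CH:8]/COC/[CH:6]=[CH:3]/[CH:4]=[CH2:5]>>Cl[C@H:1]1[CH2:5][CH:4]=[CH:3][C@H:6]2COC[C@@H:8]21`. As drawn, from left to right, this step is an intramolecular Diels-Alder reaction.

The reactant `[CH2:5]=[CH:4]/[CH:3]=[CH:6]/COC/[CH:8]=[CH:1]/Cl` is one open chain. At one end, C1 carries a chlorine and a hydrogen. C1 is double-bonded to C8, which bears one hydrogen and the linker. That linker runs from C8 through a methylene group, an ether oxygen and a second methylene group to C6, so the oxygen stands two bonds away from each of these reacting carbons. At the other end lies the diene, the four carbons C6, C3, C4 and C5, with a double bond between C6 and C3, a single bond between C3 and C4, and a double bond between C4 and C5. C6 bears the linker and one hydrogen. C3 and C4 bear one hydrogen each. C5 is a methylene end with two hydrogens.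

In this step, C5-C1 is a new bond and C6-C8 is a new bond. C1-C8 drops to a single bond, C5-C4 drops to a single bond, and C3-C6 drops to a single bond, while C4-C3 rises to a double bond.

The product `Cl[C@H:1]1[CH2:5][CH:4]=[CH:3][C@H:6]2COC[C@H:8]12` has a new six-membered carbon ring made of C1, C5, C4, C3, C6 and C8, and a new five-membered ring that holds the oxygen, the two sharing C6-C8. C1 now bears the chlorine, one hydrogen and the ring methylene C5.

Barriers from the reactant at its lowest located minimum, in electronic energy, in the gas phase, on geometries optimised at B3LYP-D3(BJ)/def2-SVP. The barrier of this step: 32.1 kcal/mol at B3LYP/def2-SVP; 25.7 kcal/mol at B3LYP-D3(BJ)/def2-SVP; the move, -6.4 kcal/mol. The class's own record, 329 steps computed alike: a median move of -7.3 kcal/mol, eight of ten from -9.0 kcal/mol to -4.6 kcal/mol: this step lies inside that span. Add the class's median to a barrier at B3LYP/def2-SVP: in eight of ten or more of these steps the sum lay within 2.7 kcal/mol of the barrier at B3LYP-D3(BJ)/def2-SVP; on a next step of the class allow for as much. On this step itself 32.1 kcal/mol with the median added gives 24.8 kcal/mol, 0.9 kcal/mol from the 25.7 kcal/mol at B3LYP-D3(BJ)/def2-SVP: within that allowance.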